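Good morning, everyone; start with the reaction as drawn, and look at what sits on the reacting atoms: `FC(F)(F)[C:5]([CH:4]=[CH2:7])=[CH2:2].c1cncc(C[CH:3]=[O:6])c1>>FC(F)(F)[C:5]1=[CH:4][CH2:7][C@H:3](Cc2cccnc2)[O:6][CH2:2]1`. C7 and C2 are the two methylene ends of the diene, and each carries hydrogens alone. C3 is the aldehyde carbon, with one hydrogen and the pyridylmethyl arm on it, and O6 is the aldehyde oxygen. What sits next to them? C4 stands beside C7 and bears one hydrogen, and C5 stands beside C2 and bears the group that varies.

Which bonds change? Two bonds form, C7-C3 and C2-O6. C3-O6 drops to a single bond. C7-C4 drops to a single bond as well, C5-C2 drops to a single bond too, and C4-C5 rises to a double bond. The drawn product is `FC(F)(F)[C:5]1=[CH:4][CH2:7][C@H:3](Cc2cccnc2)[O:6][CH2:2]1`, a six-membered ring that holds O6 and one double bond.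

Now meet the five members. The aldehyde `O=CCc1cccnc1` stays the same throughout, and the diene changes: `[CH2:7]=[CH:4][C:5](=[CH2:2])C(F)(F)F` carries trifluoromethyl, `[CH2:7]=[CH:4][C:5](=[CH2:2])Cl` chloro, `[CH2:7]=[CH:4][C:5](=[CH2:2])Br` bromo, `[CH2:7]=[CH:4][C:5](=[CH2:2])C` methyl and `[CH2:7]=[CH:4][C:5](=[CH2:2])C=O` formyl. How would you group them? In the chloro and bromo members a halogen sits directly on C5. In the trifluoromethyl, methyl and formyl members a carbon sits there, and the formyl group alone brings a carbon-oxygen double bond of its own. In each member the reacting atoms form a ring of six atoms at the transition state. Neither new bond ends on C5.

What should such a group do to the barrier? The forecaster reasoned that the aldehyde carbonyl was electron-poor and that the barrier would depend chiefly on how high the diene's occupied pi level sat. Methyl as a simple donor should raise that level and should give the lowest barrier. Bromine and chlorine were expected to pull electron density inductively and to give some back through their lone pairs. The forecaster thought that bromine would withdraw less strongly than chlorine, and that the bromo member would lie below the chloro member. The formyl group should lower the pi level considerably, but its conjugated system might offer some compensation. The forecaster expected no such compensation from the trifluoromethyl group, and that it would carry the highest barrier with formyl just below it.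

Now for the energies: the level is ωB97M-V/def2-TZVP//B3LYP-D3(BJ)/def2-SVP in the gas phase, the energies are given in electronic energy and a barrier is counted from the separated molecules, unless something else is named. Each member's transition state is the exo one; the endo paths are not compared here. The blind forecast that the barriers would rise in the order the methyl member, the bromo member, the chloro member, the formyl member and the trifluoromethyl member does not hold: in rising order of the barrier in electronic energy above the separated molecules at ωB97M-V/def2-TZVP//B3LYP-D3(BJ)/def2-SVP in the gas phase: the formyl member, 20.7 kcal/mol; the trifluoromethyl member, 22.7 kcal/mol; the bromo member, 25.5 kcal/mol, and the chloro member, 25.9 kcal/mol, and the methyl member, 25.9 kcal/mol, about the same. The calculation gives a range of 5.2 kcal/mol between the lowest and the highest value of the barrier in electronic energy above the separated molecules at ωB97M-V/def2-TZVP//B3LYP-D3(BJ)/def2-SVP in the gas phase in the series.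

What moves along with these barriers? Take the reaction energies next. In rising order of the reaction energy in electronic energy between the separate, relaxed molecules of the two sides at ωB97M-V/def2-TZVP//B3LYP-D3(BJ)/def2-SVP in the gas phase: the formyl member, -32.9 kcal/mol; the trifluoromethyl member, -31.4 kcal/mol; the bromo member, -29.9 kcal/mol, and the methyl member, -29.7 kcal/mol, and the chloro member, -29.6 kcal/mol, about the same. Does the reaction energy go along with the barrier here? Among the five members, in every pair that differs in both, the lower barrier in electronic energy above the separated molecules at ωB97M-V/def2-TZVP//B3LYP-D3(BJ)/def2-SVP in the gas phase goes with the lower reaction energy between the separate, relaxed molecules of the two sides.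

Now turn to the new bond on oxygen. In the optimised structures you find C2-O6 at 1.99 Å at the transition state of the trifluoromethyl member, C2-O6 at 2.03 Å at the transition state of the chloro member and C2-O6 at 2.02 Å at the transition state of the bromo member. To these add C2-O6 at 2.06 Å at the transition state of the methyl member and C2-O6 at 1.97 Å at the transition state of the formyl member. And the bond lengths at the transition state? Among the five members, in every pair that differs in both, the lower barrier in electronic energy above the separated molecules at ωB97M-V/def2-TZVP//B3LYP-D3(BJ)/def2-SVP in the gas phase goes with the shorter C2-O6 distance at the transition state; in two further pairs the barrier differs though that distance does not.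

Now the charges. Charges are IAO charges and bond orders are Wiberg bond orders in the IAO basis, at B3LYP-D3(BJ)/def2-SVP. Where do the saddle points stand on the path? The transition state is central in all five members. Look at the methylene end that meets the oxygen, and you read C2 with a charge of -0.11 e at the transition state of the trifluoromethyl member, C2 with a charge of -0.14 e at the transition state of the chloro member and C2 with a charge of -0.13 e at the transition state of the bromo member. Beside these stand C2 with a charge of -0.13 e at the transition state of the methyl member and C2 with a charge of -0.10 e at the transition state of the formyl member. Does the charge on C2 go along with the barrier? Among the five members, in every pair that differs in both, the lower barrier in electronic energy above the separated molecules at ωB97M-V/def2-TZVP//B3LYP-D3(BJ)/def2-SVP in the gas phase goes with the less negative charge on C2 at the transition state; in three further pairs the barrier differs though that charge does not.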